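In `CC1(C)CC(C)(C)c2cc(NC(=O)/[CH:7]=[CH:1]/c3c(F)c(F)c(F)c(F)c3F)ccc2S1.C1[CH:4]=[CH:5][CH:3]=[CH:9]1>>CC1(C)CC(C)(C)c2cc(NC(=O)[C@H:7]3[C@H:1](c4c(F)c(F)c(F)c(F)c4F)[C@H:4]4C[C@@H:9]3[CH:3]=[CH:5]4)ccc2S1`, the alkene carbon C7 carries the amide carbonyl and its neighbour C1 carries the pentafluorophenyl ring. The amide nitrogen bears an aryl ring fused to a sulfur-containing ring. On the cyclopentadiene, the ring methylene group stands next to C4 and C9, the two outer carbons of the diene C4-C5-C3-C9.

The reaction is a Diels-Alder reaction.

Which bonds change? C1-C4 and C7-C9 form as new bonds. C7-C1 drops to a single bond, as do C4-C5 and C3-C9, and C5-C3 rises to a double bond.

Which new bond should be shorter at the transition state? The forecaster was given the drawings, the bonds that change, the method and the questions, and no number. The forecaster reasoned that the pentafluorophenyl ring would stabilise negative charge at C1. It reasoned that early bond formation at C7 would favour that charge. The forecaster thought that the ortho fluorines would resist close approach of the diene terminus to C1. The forecaster expected the pull of the amide to favour the opposite bond. It concluded that C7-C9 would be somewhat shorter than C1-C4.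

What height should the barrier have? The forecaster pictured the cyclopentadiene as a reactive diene. It reasoned that a substituent on each alkene carbon would add cost compared with a terminal alkene. The forecaster expected the bound partners to lose part of their stabilisation at the compact transition state, and it reasoned that this loss would raise the barrier. It judged that activation from both alkene ends would weigh against these costs. The neural network potential OrbMol v2 produced both geometries and energies. The potential was built to copy ωB97M-V with def2-TZVPD. A small network taught on like steps at the potential's target DFT level corrected geometries and energies alike.

How long are the new bonds at the transition state? The optimised structure has 2.27 Å for C1-C4 and 2.13 Å for C7-C9 at the saddle point. The guess of 2.30 Å for C1-C4 lay 0.03 Å too long. For the other new bond, the guess of 2.16 Å for C7-C9 lay 0.03 Å too long. The bonds of the product show C1-C4 of length 1.57 Å at the product end and C7-C9 measuring 1.55 Å at the end of the path.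

GFN2-xTB supplied the Wiberg bond orders and the charges. The new bonds show a C1-C4 bond order of 0.27 at the saddle point and a C7-C9 bond order of 0.36. The alkene bond of the substrate shows a C7-C1 bond order of 1.43. Around the diene ring stand a C4-C5 bond order of 1.48, a C5-C3 bond order of 1.40 and a C3-C9 bond order of 1.43.

How large is the barrier? The measure is gas-phase electronic energy, from the partners' complex. For this step the calculation shows a 20.1 kcal/mol barrier. The blind forecast of 21.0 kcal/mol for the barrier turned out 0.9 kcal/mol too high. A single conformer and arrangement of the partners was followed, and a lower one may exist.

Where does the step finish? It closes with a -22.3 kcal/mol reaction energy, from one end of the path to the other. The carbonyl group on the alkene lies away from the diene (exo), and the other approach is not told here.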